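Notes to self on the insertion of `[H]/[C-:3]=[O+:5]\[H]` into the acetal-type carbon of `CO[CH:1](N)O`, giving `CO[C:1](N)(O)[CH2:3][OH:5]`.

What the drawings say. C3 in the small partner carries one hydrogen and a formal negative charge, and it is drawn with a double bond to O5, which carries a hydrogen and the formal positive charge. C1 in the other partner is a saturated carbon with four different neighbours: a methoxy group, an amino group, a hydroxy group and the hydrogen H1. In the product C1 keeps all three heteroatom groups, and in place of H1 it holds C3. The former H1 now sits on C3, which has become a methylene carbon with O5 as a plain hydroxy group.

Bookkeeping of bonds. C1-H1 breaks. C3-H1 forms, and C1-C3 forms. C3-O5 drops to a single bond. C1, C3 and H1 make up a three-membered ring at the transition state, and C3-O5 lies outside that ring.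

Questions to carry along the path. Where do the three ring atoms stand at a point near the reactant end, and what does that point cost? Where in the stretch does the transition state lie, and how high is it? At the top, how far has the carbon-carbon bond come relative to the two bonds to H1? Is there one stage or are there several? And what do the bonds look like at the product end?

Conventions, once: what follows is electronic energy at B3LYP-D3(BJ)/def2-SVP in the gas phase wherever nothing else is named, with each barrier counted from the complex of the two partners. Also, the bond orders are of Wiberg's kind, in the IAO basis and the charges are IAO charges.

Start at the reactant side and look at H1: how long is its bond to C1, and how close is C3 to H1 and to C1? In the calculation, 25% into the stretch of the path in which the bonds change, the electronic energy at B3LYP-D3(BJ)/def2-SVP in the gas phase stands at 8.3 kcal/mol above the complex of the two partners; C3-H1 is 1.70 Å long (bond order 0.14), C1-C3 is 2.66 Å long (0.09), C1-H1 is 1.13 Å long (0.78).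

Next thing to look for is the top of the path. For its location, the transition state lies at 57% of the stretch of the path in which the bonds change. By a second criterion, judged by how far the bond changes have come, the transition state is central. The computed height is a 14.3 kcal/mol barrier in electronic energy above the complex of the two partners at B3LYP-D3(BJ)/def2-SVP in the gas phase. A single-point refinement on the same geometry yields a 20.7 kcal/mol barrier in electronic energy above the complex of the two partners at ωB97M-V/def2-TZVP//B3LYP-D3(BJ)/def2-SVP in the gas phase.

Now the triangle at the top itself, all three edges side by side: 57% into the stretch of the path in which the bonds change, the electronic energy at B3LYP-D3(BJ)/def2-SVP in the gas phase stands at 14.3 kcal/mol above the complex of the two partners; C3-H1 is 1.23 Å long (bond order 0.60), C1-C3 is 2.36 Å long (0.39), C1-H1 is 1.40 Å long (0.33).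

How do the two bonds to H1 compare with the carbon-carbon bond there? For the new bond to hydrogen, C3-H1 is further along than C1-C3 at the transition state. For the old one, C1-H1 is further along than C1-C3 at the transition state.

The halfway marks of the three bonds are worth writing down too. C1-H1 reaches half of its change at 54% of the stretch of the path in which the bonds change. C3-H1 reaches half of its change at 54% of that stretch. C1-C3 reaches half of its change at 60% of that stretch.

On the number of stages, the path has a single stage.

Finally the product end. What to check here is whether H1 still has any link to C1 and what length C1-C3 has reached; the optimised path has it that 100% into the stretch of the path in which the bonds change, the electronic energy at B3LYP-D3(BJ)/def2-SVP in the gas phase stands at 43.6 kcal/mol below the complex of the two partners; C3-H1 is 1.10 Å long (bond order 0.96), C1-C3 is 1.96 Å long (0.78), C1-H1 is 2.51 Å long (0.00).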